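A: Start with the groups in `C[S@:7]([CH2:6][C:5](Cl)=[CH2:2])=[N:9]C(=O)c1ccc(Cl)cc1>>C[S:7][N:9](C(=O)c1ccc(Cl)cc1)[CH2:2][C:5](Cl)=[CH2:6]`. S7 carries a methyl group, N9 and the methylene carbon C6 of an allyl chain. N9 bears a chlorobenzoyl group. The chain's chlorine sits on C5, next to the terminal methylene carbon C2.

B: Which bonds change?

A: As drawn, from left to right, this step is a [2,3] rearrangement of an allyl sulfilimine to an N-allyl sulfenamide. C2-N9 forms and C6-S7 breaks. In the same step C2-C5 and S7-N9 drop to single bonds and C5-C6 rises to a double bond.

B: What would one expect from these structures?

A: The forecaster reasoned that the sulfur-nitrogen linkage was weak and polarized. It thought that trading the carbon-sulfur bond at C6 for a carbon-nitrogen bond at C2 would give a distinctly more stable arrangement. The forecaster expected an ordinary conjugated amide in the product to help as well. The reaction should therefore run clearly downhill.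

B: And the climb?

A: The forecaster pictured a compact cyclic transition state with good orbital overlap. The acyl group should temper the nucleophilicity of the nitrogen. The chlorine on C5 should add some resistance.

B: What does the calculation say?

A: What follows is electronic energy at ωB97M-V/def2-TZVP on geometries from B3LYP-D3(BJ)/def2-SVP in the gas phase, with each barrier counted from the reactant at its lowest located minimum, wherever nothing else is named. The saddle point comes with a barrier that comes to 24.9 kcal/mol in electronic energy above the reactant at its lowest located minimum at ωB97M-V/def2-TZVP//B3LYP-D3(BJ)/def2-SVP in the gas phase. The blind forecast of 21.0 kcal/mol for the barrier in electronic energy above the reactant at its lowest located minimum at ωB97M-V/def2-TZVP//B3LYP-D3(BJ)/def2-SVP in the gas phase proved 3.9 kcal/mol too low.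

B: That is bare electronic energy. What do the other kinds give?

A: With zero-point energy the calculation has a barrier that comes to 23.7 kcal/mol in electronic energy with zero-point energy above the reactant at its lowest located minimum at ωB97M-V/def2-TZVP//B3LYP-D3(BJ)/def2-SVP in the gas phase. The enthalpy of activation is the heat taken up at constant pressure in going from the reactant to the saddle point. Enthalpy itself gives a barrier that comes to 23.5 kcal/mol in enthalpy above the reactant at its lowest located minimum at ωB97M-V/def2-TZVP//B3LYP-D3(BJ)/def2-SVP in the gas phase.

B: And free energy?

A: The harmonic treatment gives a barrier that comes to 24.3 kcal/mol in free energy (harmonic, 1 atm) above the reactant at its lowest located minimum at ωB97M-V/def2-TZVP//B3LYP-D3(BJ)/def2-SVP in the gas phase.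

B: Now other levels on the same structures.

A: On the geometries optimised at B3LYP-D3(BJ)/def2-SVP, the saddle point's and those of the minima on both sides, the barrier in electronic energy above the reactant at its lowest located minimum in the gas phase comes to 13.7 kcal/mol at B3LYP-D3(BJ)/def2-SVP, 14.7 kcal/mol at B3LYP-D3(BJ)/6-31G(d), 21.3 kcal/mol at ωB97X-D/6-311+G(d,p), 24.3 kcal/mol at ωB97X-D/def2-TZVP and 24.9 kcal/mol at ωB97M-V/def2-TZVP.

B: Counted against the geometry's own level?

A: Going from B3LYP-D3(BJ)/def2-SVP to ωB97X-D/def2-TZVP//B3LYP-D3(BJ)/def2-SVP, in electronic energy in the gas phase, raises the barrier, counted from the reactant at its lowest located minimum, by 10.6 kcal/mol.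

B: Does a solvent continuum change the climb?

A: The barrier, counted from the reactant at its lowest located minimum, moves by 0.6 kcal/mol on the way from the gas phase into the SMD (solvation model based on density) continuum model of acetonitrile, at B3LYP-D3(BJ)/def2-SVP, in electronic energy: the two values count as about the same. The barrier, counted from the reactant at its lowest located minimum, moves by 0.6 kcal/mol on the way from the gas phase into the SMD (solvation model based on density) continuum model of toluene, at B3LYP-D3(BJ)/def2-SVP, in electronic energy: the two values count as about the same.

B: Where does the step lead?

A: The step ends with a reaction energy that comes to -17.2 kcal/mol in electronic energy between the reactant and the product, each at its lowest located minimum at ωB97M-V/def2-TZVP//B3LYP-D3(BJ)/def2-SVP in the gas phase. The blind forecast of -24.0 kcal/mol for the reaction energy in electronic energy between the reactant and the product, each at its lowest located minimum at ωB97M-V/def2-TZVP//B3LYP-D3(BJ)/def2-SVP in the gas phase proved 6.8 kcal/mol too low. The path has a reaction energy that comes to -19.6 kcal/mol in electronic energy between the minima at the two ends of the path at ωB97M-V/def2-TZVP//B3LYP-D3(BJ)/def2-SVP in the gas phase.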